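In `[C@@H]1(O[c:4]2c(cc([c:7]([O:5][C:10](C)([CH:6]=[CH2:1])C)[cH:3]2)C(C)(C)C)C([C@@H]1n1ccnc1)=O)C>>C[C:10](=[CH:6][CH2:1][C@H:3]1[C:4]2=C(C(=O)[C@H](n3ccnc3)[C@@H](C)O2)C=C(C(C)(C)C)[C:7]1=[O:5])C`, C1-C3 has to form and C10-O5 has to break. In kind, the step is a Claisen rearrangement of an allyl aryl ether.

What surrounds these two bonds? C10 is a quaternary carbon that holds O5, two methyl groups and C6, and C6 is double-bonded to the terminal methylene carbon C1. C3 is a ring carbon with one hydrogen, placed between C7, which bears O5, and C4, which bears the oxygen of the second ring. A tert-butyl group stands on the other ring neighbour of C7. The second ring is six-membered and holds a ketone, a methyl group and an imidazole attached through nitrogen.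

How are the reacting atoms linked? They form a chain: C3 to C7 to O5 to C10 to C6 to C1. C1 and C3 are its two termini, and the bond to be broken lies inside it.

What else differs between the drawn structures? In the product, O5-C7 turns into a double bond, and C6-C10 becomes double while C1-C6 falls to a single bond. C7-C3 and C3-C4 each drop to a single bond, and C3 is a new stereocentre that keeps its hydrogen.

What are the two reference lengths? The structures on either side carry C10-O5 measuring 1.45 Å in the path's first minimum and C1-C3 measuring 1.56 Å in the path's last minimum.

How far apart are the atoms of the two bonds at the saddle point? The transition state has lengths of 2.27 Å for C1-C3 and 2.16 Å for C10-O5 in the transition state.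

What do those lengths amount to as bonds? In what follows, Wiberg bond orders are those of GFN2-xTB. The saddle point carries C1-C3 with a bond order of 0.27 at the saddle point and C10-O5 with a bond order of 0.26.

And the bonds drawn as changing order? In the allyl part, the same structure has C1-C6 with a bond order of 1.55 and C6-C10 with a bond order of 1.37. At the oxygen, it has O5-C7 with a bond order of 1.46. In the ring, it has C7-C3 with a bond order of 1.20 and C3-C4 with a bond order of 1.28.

How high does the barrier lie? Numbers mean gas-phase electronic energy, measured from the reactant-side minimum, unless said otherwise. Coordinates and energies were obtained with a neural network potential, OrbMol v2. The calculation gives this step a 32.6 kcal/mol barrier. The path was traced from a single initial conformer.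

Where does the step finish in energy? The two sides are separated by a 1.8 kcal/mol reaction energy between the two end minima. The potential imitates ωB97M-V with def2-TZVPD. The energy of the saddle point was lowered by three tenths of a kcal/mol, to match DFT on related steps.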